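In `O=[C:1]=[CH2:7].CS[CH:3]=[C:5]=O>>CS[C@H:3]1[C:1](=O)[CH2:7][C:5]1=O`, which bonds are made and which are lost, and between which atoms?

As drawn, from left to right, this step is a [2+2] cycloaddition of two ketenes to a cyclobutane-1,3-dione.

Two bonds form: C7-C5 and C1-C3. The left side holds two separate molecules: the plain ketene, with C1 and C7, and the ketene that bears a methylthio group, with C3 and C5. The right side holds a single molecule. Each new bond joins an atom of one ketene to an atom of the other. C7, the methylene end of the plain ketene, bonds to C5, the carbonyl carbon of the substituted ketene. C1, the carbonyl carbon of the plain ketene, bonds to C3, the substituted end of the other. Inside each ketene a double bond is lost: C7-C1 drops to a single bond, and C3-C5 drops to a single bond. The product is a four-membered ring in which the carbonyl carbons C1 and C5 are linked through C7 on one side and through C3 on the other. C3 bears the methylthio group and is drawn with a stereo mark in the product, but it is not a stereocentre, as its two ring branches differ only in their labels. C7 bears two hydrogens.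

In this class two molecules become one; for both reaction energies the reactant side's energy is taken off the product side's: a difference between the separate, relaxed molecules of the two sides; everything here is at B3LYP-D3(BJ)/def2-SVP in the gas phase, the geometries and harmonic frequencies too. This step's reaction energy: -24.6 kcal/mol in electronic energy, -20.4 kcal/mol with zero-point energy; the correction is +4.2 kcal/mol. Joining two molecules into one turns part of their free motion into vibrations; each vibration holds zero-point energy even at absolute zero, and the product side carries more of that energy. Across all classes, over 22,029 computed steps in which two molecules become one (none larger than 28 non-hydrogen atoms), the median correction is +4.5 kcal/mol, four in five from +3.4 kcal/mol to +5.6 kcal/mol; a step of an unknown class can go by this: add 4.5 kcal/mol to its electronic reaction energy, give or take 1.1 kcal/mol. That count is mostly of cycloadditions, though, and a whole class of any kind can lie outside its margin. Counting this class alone, 52 steps give a median correction of +3.4 kcal/mol, four in five between +3.2 kcal/mol and +3.7 kcal/mol; this step lies over that range. On a further step of the class the estimate of the reaction energy with zero-point energy is its electronic reaction energy plus 3.4 kcal/mol, give or take 0.3 kcal/mol (how far that range reaches from its median); it is the correction's spread that the margin measures: how accurate the reaction energy is at this level is another matter. For this step the count of molecules alone leads to -20.1 kcal/mol, the calculation to -20.4 kcal/mol: a gap of 0.3 kcal/mol, inside the count's margin of 1.1 kcal/mol. By the class's rule the estimate is -24.6 kcal/mol plus 3.4 kcal/mol, or -21.2 kcal/mol: a gap of 0.8 kcal/mol to the computed -20.4 kcal/mol, outside that rule's margin of 0.3 kcal/mol; of the two the rule by the count of molecules lands nearer.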